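`Clc1ccc([C@H:2]2[CH:3]=[CH:7][CH2:1]2)cc1>>Clc1ccc(/[CH:2]=[CH:3]/[CH:7]=[CH2:1])cc1`

`CC(C)(C)O[C@H:2]1[CH:3]=[CH:7][CH2:1]1>>CC(C)(C)O/[CH:2]=[CH:3]/[CH:7]=[CH2:1]`

As drawn, from left to right, either reaction is an electrocyclic ring opening of a cyclobutene.

A single group separates the two reactants: the substituent on C2 is a 4-chlorophenyl group in the 4-chlorophenyl member and a tert-butoxy group in the tert-butoxy member. Each reactant is a four-membered carbocycle, a cyclobutene. Its ring runs through C2, C3, C7 and C1: C3 and C7 are the two alkene carbons, C1 is a methylene, and C2 carries one hydrogen and the substituent, with a defined configuration as drawn. In the 4-chlorophenyl member a carbon of the benzene ring is bonded directly to C2, and the chlorine stands para to that carbon. In the tert-butoxy member an oxygen is bonded to C2, and that oxygen carries a tertiary carbon with three methyl groups. In both reactions C2-C1 breaks and the ring opens. C2-C3 rises to a double bond, C7-C1 rises to a double bond, and C3-C7 drops to a single bond. The substituent sits directly on C2, one end of the bond that breaks. Each product is an open-chain conjugated diene with a methylene end at C1, and the substituent and C7 stand trans across C2-C3.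

The numbers compared are electronic energies at B3LYP-D3(BJ)/def2-SVP; a barrier means, for both members, the height above the reactant at its lowest located minimum; the geometries come from the gas phase for both media; a gap is called only where it is larger than 1.0 kcal/mol.

For the 4-chlorophenyl member the barrier in the gas phase is 27.3 kcal/mol, for the tert-butoxy member it is 23.4 kcal/mol; the gap is 3.9 kcal/mol, and the lower barrier is the tert-butoxy member's.

The 4-chlorophenyl member comes to a barrier of 27.2 kcal/mol in a conductor-like polarizable continuum model of acetonitrile, the tert-butoxy member to one of 23.2 kcal/mol, a gap of 4.0 kcal/mol with the tert-butoxy member as the lower.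

From the gas phase to the conductor-like model of acetonitrile the 4-chlorophenyl member's barrier moves by -0.1 kcal/mol and the tert-butoxy member's by -0.2 kcal/mol; the gap between the two, counted as the tert-butoxy member's barrier less the 4-chlorophenyl member's, changes from -3.9 kcal/mol to -4.0 kcal/mol, by 0.1 kcal/mol.

Taking the counted pairs of the class together, 177 pairs of 120 reactions, the same change of medium moves a barrier by 0.2 kcal/mol in the median and a pair's gap by 0.2 kcal/mol, sizes without sign; eight of ten gaps move by 0.4 kcal/mol or less; counted over the 110 pairs whose gap is called in the gas phase: the same order in the conductor-like model of acetonitrile in 108, the other order in none, too close to call in 2; this pair is among those counted.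

As for a further pair of this class, the gap in the conductor-like model of acetonitrile is usually found within 0.4 kcal/mol of the gap in the gas phase; the barriers themselves move no further in this class: 0.2 kcal/mol in the median against 0.2 kcal/mol; how true the continuum model is lies outside these numbers.

This pair's own move of the gap, 0.1 kcal/mol, lies within the 0.4 kcal/mol that covers eight cases of ten; the pair's order holds: the tert-butoxy member has the lower barrier in the gas phase and in the conductor-like model of acetonitrile.

How often such an estimate holds was counted on some computed cases of the class; for further cases it may hold less often.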